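We begin at the bond that turns, the single bond that holds one aromatic ring to another in each structure on our board. The step, each time, is the passage of two joined aromatic rings through one plane. We draw the molecules in turn, and for each we read what sits on the axis and what sits beside it. OrbMol v2 (a neural network potential) yielded energies and geometries.

Here is `O=c1[nH]c(=O)[c:8](-[c:6]2cn[n:5][n:1]2-[c:7]2[c:2](F)ccc[c:3]2[F:4])cn1[C@H]1C[C@H](O)[C@@H](CO)O1`, case A. Its bond N1-C7 joins a triazole ring to a benzene ring, the triazole also carries a uracil ring, and a sugar ring hangs from a nitrogen of that uracil. Of the four atoms beside the axis of case A, C6 bears an aryl ring, N5 is bare, C2 bears a fluorine and C3 bears a fluorine. Going through the plane brings C6 of case A past C3 and N5 past C2. The group joined through C8-C6 of case A turns as well. At the transition state the twist of one ring against the other of case A comes to 6°; it is about 60° at the start and about 70° at the end. On the edge where C6 of case A faces C3, the closest contact at the saddle point is C8···F4 at 2.55 Å.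

Now we put up `Cc1cc[c:13]([F:11])[c:14](-[c:15]2[n:9](-[c:17]3ccc(Cl)cc3)c(Cl)n[cH:16]2)[c:10]1F`, case B. Its bond C14-C15 joins a benzene ring to an imidazole ring; a methyl group sits on the benzene ring beside C10, and a chlorine sits on the imidazole carbon between its nitrogens. Around C14-C15 of case B, N9 bears an aryl ring, C16 bears a hydrogen, C13 bears a fluorine and C10 bears a fluorine. At the transition state C13 of case B faces C16 and C10 faces N9. N9-C17 of case B turns as well on the way. The twist of one ring against the other of case B goes from about 60° at the start to 0° at the saddle point and to about 60° at the end. Where C13 of case B passes C16, F11···H16 closes to 2.08 Å at the transition state.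

Last we sketch `Fc1c[c:20](F)[c:21](-[c:18]2[c:19](Cl)nc[n:25]2-[c:22]2ccc(Cl)nc2)[c:24]([F:23])c1`, case C. Its bond C21-C18 also joins a benzene ring to an imidazole ring, with a further fluorine on the benzene ring opposite C21 and a chlorine on the pyridine ring at C22's far end. Next to the axis of case C, C24 bears a fluorine, C20 bears a fluorine, C19 bears a chlorine and N25 bears an aryl ring. In the flat form of case C C24 lines up with N25, and C20 with C19. The group joined through N25-C22 of case C turns as well. The twist of one ring against the other of case C moves from about 60° through 6° at the saddle point to about 60°. Where C24 of case C passes N25, F23···C22 closes to 2.46 Å at the saddle.

How do the barriers rank across these structures? Barriers count from the first minimum, in gas-phase electronic energy. We write down a barrier of 9.4 kcal/mol for case B. Each barrier comes from one starting conformer only. End minus start of case B is 0.1 kcal/mol, too little to call one the lower. Beside it we chalk a barrier of 16.5 kcal/mol for case A. The step of case A ends 1.3 kcal/mol above its start. The board then gains a climb of 21.8 kcal/mol to the saddle point for case C. End minus start of case C is 0.1 kcal/mol, too little to call one the lower. The potential imitates ωB97M-V in def2-TZVPD. We now set the entries side by side. Ranked by rising barrier: case B, case A, case C. We keep the sugar, the methyl group and the pyridine ring in view as we read that order. The molecules differ in more than the groups next to the axis. We also note the path we followed on each drawing. Each molecule has one computed saddle point here, and more may exist.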